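`O=[S@@:4](c1cccc(Cl)c1)[O:2][CH2:6][C:9](Cl)=[CH2:8]`

The sulfur atom S4 carries a doubly bonded oxygen, a chlorine-bearing aryl ring and the singly bonded oxygen O2; O2 is joined to the methylene carbon C6, and C6 to C9, which bears a chlorine and is doubly bonded to the methylene end C8. The reaction as drawn is `O=[S@@:4](c1cccc(Cl)c1)[O:2][CH2:6][C:9](Cl)=[CH2:8]>>O=[S:4](c1cccc(Cl)c1)([CH2:8][C:9](Cl)=[CH2:6])=[O:2]`. As drawn, from left to right, this step is a [2,3] rearrangement of an allyl sulfinate to an allyl sulfone. The new bond C8-S4 forms and C6-O2 breaks in the same step. In the drawing, C9-C6 rises to a double bond, C8-C9 drops to a single bond, and O2-S4 rises to a double bond. At the saddle point of this step, the reacting atoms S4, O2, C6, C9 and C8 form a ring of five atoms.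

That saddle point and the minima on both sides were optimised at B3LYP-D3(BJ)/def2-SVP; every other level named below is a single point on those structures. How high does the saddle point stand above the sulfinate? Which sign does the reaction energy carry at each level? How far does each barrier lie from the barrier at the geometry's own level?

The setting, unless another is named: electronic energy, B3LYP-D3(BJ)/def2-SVP, the gas phase, with a barrier measured from the reactant at its lowest located minimum. The optimised structures yield a barrier of 36.9 kcal/mol in electronic energy above the reactant at its lowest located minimum at B3LYP-D3(BJ)/def2-SVP in the gas phase. Beside it stands a reaction energy that comes to 4.3 kcal/mol in electronic energy between the reactant and the product, each at its lowest located minimum at B3LYP-D3(BJ)/def2-SVP in the gas phase.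

The first level for comparison differs from the geometry's own in its basis set alone. The single point there gives a barrier of 34.6 kcal/mol in electronic energy above the reactant at its lowest located minimum at B3LYP-D3(BJ)/6-31G(d)//B3LYP-D3(BJ)/def2-SVP in the gas phase. For the two minima it yields a reaction energy that comes to 0.2 kcal/mol in electronic energy between the reactant and the product, each at its lowest located minimum at B3LYP-D3(BJ)/6-31G(d)//B3LYP-D3(BJ)/def2-SVP in the gas phase. From B3LYP-D3(BJ)/def2-SVP to B3LYP-D3(BJ)/6-31G(d)//B3LYP-D3(BJ)/def2-SVP the barrier, counted from the reactant at its lowest located minimum, falls by 2.3 kcal/mol; both barriers are in electronic energy in the gas phase.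

The next level brings another functional and another basis set. With it the calculation arrives at a barrier of 31.5 kcal/mol in electronic energy above the reactant at its lowest located minimum at PBE0-D3(BJ)/def2-TZVP//B3LYP-D3(BJ)/def2-SVP in the gas phase. The two minima are then separated by a reaction energy that comes to -13.4 kcal/mol in electronic energy between the reactant and the product, each at its lowest located minimum at PBE0-D3(BJ)/def2-TZVP//B3LYP-D3(BJ)/def2-SVP in the gas phase. From B3LYP-D3(BJ)/def2-SVP to PBE0-D3(BJ)/def2-TZVP//B3LYP-D3(BJ)/def2-SVP the barrier, counted from the reactant at its lowest located minimum, falls by 5.4 kcal/mol; both barriers are in electronic energy in the gas phase.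

Two further levels share that basis set, each with a functional of its own. The one taken next returns a barrier of 36.5 kcal/mol in electronic energy above the reactant at its lowest located minimum at ωB97X-D/def2-TZVP//B3LYP-D3(BJ)/def2-SVP in the gas phase. Its counterpart for the minima is a reaction energy that comes to -11.9 kcal/mol in electronic energy between the reactant and the product, each at its lowest located minimum at ωB97X-D/def2-TZVP//B3LYP-D3(BJ)/def2-SVP in the gas phase. From B3LYP-D3(BJ)/def2-SVP to ωB97X-D/def2-TZVP//B3LYP-D3(BJ)/def2-SVP the barrier, counted from the reactant at its lowest located minimum, moves by 0.4 kcal/mol: the two values count as about the same; both barriers are in electronic energy in the gas phase. The remaining level assigns the step a barrier of 37.7 kcal/mol in electronic energy above the reactant at its lowest located minimum at ωB97M-V/def2-TZVP//B3LYP-D3(BJ)/def2-SVP in the gas phase. For the minima it supplies a reaction energy that comes to -10.1 kcal/mol in electronic energy between the reactant and the product, each at its lowest located minimum at ωB97M-V/def2-TZVP//B3LYP-D3(BJ)/def2-SVP in the gas phase. From B3LYP-D3(BJ)/def2-SVP to ωB97M-V/def2-TZVP//B3LYP-D3(BJ)/def2-SVP the barrier, counted from the reactant at its lowest located minimum, moves by 0.8 kcal/mol: the two values count as about the same; both barriers are in electronic energy in the gas phase.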